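On the board, `c1cccc(-c2cc([nH]c(n2)=O)-c2c(Cl)cc(cc2)Cl)[c:7]1[O-:9].C(=C)[CH2:2][Br:6]>>[CH2:2](C=C)[O:9][c:7]1ccccc1-c1cc(-c2c(Cl)cc(Cl)cc2)[nH]c(n1)=O.[Br-:6]`, we have one bond to make and one bond to break: O9-C2 forms and C2-Br6 breaks. In the reactants O9 carries the formal negative charge and is bonded to the ring carbon C7, and C2 is the methylene carbon of the allyl bromide, bonded to Br6. In the products O9 and C2 are joined, and Br6 stands alone as bromide with the negative charge. As drawn, the step is a substitution of halide by an aryloxide.

What do we want to know? How high is the saddle point between these two sides? And when we quote that height, which kind of energy do we mean, and from where do we count?

Let us fix our terms: barriers count from the isolated molecules, as gas-phase electronic energy, unless noted. Behind the energies and structures stands OrbMol v2 (a neural network potential). For the step on the board, we write down a barrier of 3.6 kcal/mol above the separate molecules, in electronic energy. A single initial conformer lies behind the barrier.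

Now we leave the bare electronic energy and turn to free energy. The treatment of low modes after Grimme places the entropy of each vibration between that of a harmonic oscillator and that of a free rotor, the softer the vibration the closer to the rotor, while zero-point energy and enthalpy stay harmonic. On that footing our step has a barrier of 17.1 kcal/mol above the separated molecules, in free energy (298 K and 1 atm, Grimme's treatment of low modes). Set against the number we wrote down, on the scale of free energy, the barrier from the separated molecules is 13.5 kcal/mol higher than in electronic energy.

Next, the zero itself. With two partners, where does the count begin: with the two molecules apart, or with the pair that they form in contact? Returning to electronic energy, the pair in contact gives a barrier of 14.9 kcal/mol above the complex of the two partners, in electronic energy. Counting from the two partners' complex instead of the separate molecules adds 11.3 kcal/mol to the electronic barrier. And in free energy, the same saddle point carries a barrier of 15.3 kcal/mol above the partners' complex, in free energy. The potential mimics ωB97M-V in def2-TZVPD.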